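The forecaster could see the two drawn structures, the bonds that change, and the method to be used. No energy, no length and no bond order from the calculation was in front of it. The starting material is `CC#CNC(C)N`, with labels `C[C:1]#[C:8][NH:5][CH:7](N)[CH3:2]`. The product is `C[C:1]([CH3:2])=[C-:8]/[NH+:5]=[CH:7]/N`. In the drawing, the methyl carbon C2 sits on C7, the carbon that also carries the amino group and N5. N5 is bonded to C8, and C8 is triply bonded to C1. On the way to the product C7-C2 breaks and C2-C1 forms. The product is drawn with a negative formal charge on C8 and a positive one on N5, and C7-N5 rises to a double bond while C1-C8 drops from a triple to a double bond.

The forecaster reasoned that a methyl group should be a poor group to move. It thought that a saturated carbon has only one lobe to bond with, and that this lobe could point only poorly at two ends kept apart by two atoms in between. It expected the two nitrogen atoms on C7 to help the methyl group leave with its electrons. It also reasoned that the lone pair on N5 would push electrons toward C1, so that C1 should be unwilling to take up such a methyl group. From these points the forecaster concluded that the barrier would be very high. The forecaster judged that the charge-separated product would lie well above the neutral starting material, so it expected a late transition state. At that point it pictured the new bond as largely made and the old one as well stretched, and it guessed that the breaking distance would be somewhat the longer of the two.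

Now to the optimised structures, starting with geometry. At the start the methyl group is attached with a C7-C2 distance of 1.53 Å at the reactant end of the path, and when it has arrived the new bond shows a C2-C1 distance of 1.52 Å at the product end of the path. The saddle point in between has a C2-C1 distance of 2.15 Å at the transition state. For this forming bond, the forecast of 2.05 Å for C2-C1 is 0.10 Å shorter than the calculated value and counts as a hit. The bond being given up stands at a C7-C2 distance of 2.21 Å. The forecast of 2.25 Å for C7-C2 is 0.04 Å longer than the calculated value and counts as a hit.

Lengths tell only part of how far the methyl group has travelled, and bond orders tell the rest. A word on definitions: the bond orders are of Wiberg's kind, in the IAO basis and the charges are IAO charges. The calculation finds a bond order of 0.43 for C2-C1 at the transition state and a bond order of 0.41 for C7-C2. Counted against the whole change, the two forming and breaking bonds have made 51% of their change in bond order on average. As to where the saddle point lies on the path, the blind forecast that the transition state would be late does not hold: the transition state is central. In addition, along the path the bonds change in one stage.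

The cost remains. As a convention, energies are given in electronic energy at B3LYP-D3(BJ)/def2-SVP in the gas phase, unless something else is named, and a barrier is counted from the minimum at the reactant end of the path. The product minimum lies at a reaction energy of 26.4 kcal/mol in electronic energy between the minima at the two ends of the path at B3LYP-D3(BJ)/def2-SVP in the gas phase. The methyl shift itself has a barrier in electronic energy above the minimum at the reactant end of the path at B3LYP-D3(BJ)/def2-SVP in the gas phase that comes to 75.9 kcal/mol. Set against that number, the blind forecast of 58.0 kcal/mol for the barrier in electronic energy above the minimum at the reactant end of the path at B3LYP-D3(BJ)/def2-SVP in the gas phase lies 17.9 kcal/mol under the calculated value.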